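One bond has to be made and one broken in `C/[N:7]=[C:1](C(F)F)/[CH:3]=[CH:2]\[O:9][SiH:5](C)C>>C[N:7](/[C:1](C(F)F)=[CH:3]\[CH:2]=[O:9])[SiH:5](C)C`. N7-Si5 forms. O9-Si5 breaks. The step drawn here, read from left to right, is a 1,5-shift of a silyl group from oxygen to nitrogen. The reactant is an open chain with an imine at one end and a silyl enol ether at the other. N7 is double-bonded to C1, carries a methyl group and has no bond to silicon. C1 bears a difluoromethyl group and is joined by a single bond to C3, which carries one hydrogen. C3 is double-bonded to C2, and C2 bears one hydrogen and is singly bonded to O9. O9 is bonded to Si5, whose other substituents are two methyl groups and one hydrogen. The product is an enamine with a silyl group on nitrogen and an aldehyde at the far end of the chain. N7 has three single bonds in this molecule: to its methyl carbon, to C1 and to Si5. O9 has lost its silicon and is the carbonyl oxygen of the aldehyde, with C2 as the carbonyl carbon. N7-C1 drops to a single bond, and C1-C3 rises to a double bond. C3-C2 drops to a single bond, and C2-O9 rises to a double bond. Both levels are run on one set of geometries, from B3LYP-D3(BJ)/def2-SVP; each reaction energy is taken between the reactant and the product, each at its lowest located minimum; electronic energies in the gas phase are used throughout. For this step the calculation gives a reaction energy of 2.1 kcal/mol at M06-2X/def2-TZVP and of 0.9 kcal/mol at ωB97M-V/def2-TZVP: a shift of -1.2 kcal/mol. Over 66 counted steps of this class, the same change of level shifts the reaction energy by -1.4 kcal/mol in the median, by -2.1 kcal/mol to -0.7 kcal/mol in eight of ten; among those counted, this step lies inside that span. On a further step of the class, take 1.4 kcal/mol off its reaction energy at M06-2X/def2-TZVP to estimate the one at ωB97M-V/def2-TZVP, usually to within 0.7 kcal/mol, as far as that span reaches from the median; the margin is on the shift between the two levels alone, not on how accurate either level is. This step by the rule: 2.1 kcal/mol less 1.4 kcal/mol comes to 0.7 kcal/mol; the calculation at ωB97M-V/def2-TZVP has 0.9 kcal/mol; the difference, 0.2 kcal/mol, is inside the margin.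

How often such an estimate holds was counted on some computed cases of the class; for further cases it may hold less often.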